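`N#C[c:8]1[cH:5][cH:1]o[cH:9]1.COC(=O)[CH:7]=[CH2:3]`

Two bonds have to be made: C1-C3 forms and C9-C7 forms. Neither entry on that list involves a bond that breaks outright. The rest is a change of bond order within the two carbon skeletons. C1-C5 drops to a single bond, C8-C9 drops to a single bond, C3-C7 drops to a single bond, and C5-C8 rises to a double bond.

Who brings which atoms? The furan `N#C[c:8]1[cH:5][cH:1]o[cH:9]1` carries a cyano group on C8 and offers its two carbons next to the ring oxygen, C1 and C9. The acrylate `COC(=O)[CH:7]=[CH2:3]` offers its methylene end C3 and the carbon C7 that bears the ester group. The product `COC(=O)[C@H:7]1[C@H:9]2O[C@H:1]([CH:5]=[C:8]2C#N)[CH2:3]1` keeps the oxygen as a bridge between C1 and C9. At the saddle point the reacting atoms form a ring of six, in the exo arrangement, with the acrylate s-cis.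

What has to be known before any height is quoted? The saddle point and the minima on both sides were optimised at B3LYP-D3(BJ)/def2-SVP in the gas phase; every other level is a single point on those geometries. A convention is needed as well: barriers are counted from the separated molecules; unless something else is named they are given in electronic energy, in the gas phase, at B3LYP-D3(BJ)/def2-SVP.

How far does the barrier of this step depend on the level that evaluates it? Keep the method and change the basis set: going from B3LYP-D3(BJ)/def2-SVP to B3LYP-D3(BJ)/6-31G(d)//B3LYP-D3(BJ)/def2-SVP, in electronic energy in the gas phase, moves the barrier, counted from the separated molecules, by 0.8 kcal/mol, which counts as about the same. What happens when both are exchanged? Here going from B3LYP-D3(BJ)/def2-SVP to ωB97X-D/def2-TZVP//B3LYP-D3(BJ)/def2-SVP, in electronic energy in the gas phase, raises the barrier, counted from the separated molecules, by 5.4 kcal/mol.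

Now the heights themselves, in the same order of levels. The geometry's own level yields a barrier of 16.2 kcal/mol in electronic energy above the separated molecules at B3LYP-D3(BJ)/def2-SVP in the gas phase. The single point with the other basis set has a barrier of 15.4 kcal/mol in electronic energy above the separated molecules at B3LYP-D3(BJ)/6-31G(d)//B3LYP-D3(BJ)/def2-SVP in the gas phase. The remaining level puts the same approach of furan and acrylate at a barrier of 21.6 kcal/mol in electronic energy above the separated molecules at ωB97X-D/def2-TZVP//B3LYP-D3(BJ)/def2-SVP in the gas phase.

And what lies on the far side of the saddle point, once both new bonds are closed? For the bicyclic product the optimisation level returns a -10.8 kcal/mol reaction energy in electronic energy between the separate, relaxed molecules of the two sides at B3LYP-D3(BJ)/def2-SVP in the gas phase. With the second basis set the calculation finds a -12.8 kcal/mol reaction energy in electronic energy between the separate, relaxed molecules of the two sides at B3LYP-D3(BJ)/6-31G(d)//B3LYP-D3(BJ)/def2-SVP in the gas phase. The third level comes to a -12.2 kcal/mol reaction energy in electronic energy between the separate, relaxed molecules of the two sides at ωB97X-D/def2-TZVP//B3LYP-D3(BJ)/def2-SVP in the gas phase.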